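`Fc1ccc([C:5]#[N+:9][O-:4])cc1.C1CC1[C:3]#[CH:7]>>Fc1ccc(-[c:5]2[n:9][o:4][cH:7][c:3]2C2CC2)cc1`

`Fc1ccc([C:5]#[N+:9][O-:4])cc1.Br[C:3]#[CH:7]>>Fc1ccc(-[c:5]2[n:9][o:4][cH:7][c:3]2Br)cc1`

The pair shown is made of two reactions of a single class: from left to right as drawn, a 1,3-dipolar cycloaddition of a nitrile oxide to an alkyne each time.

Same in both: the left-hand side holds the nitrile oxide, a para-fluorophenyl ring on C5, C5 triple-bonded to N9, N9 bonded to O4, with a formal plus on N9 and a formal minus on O4. Its partner is a terminal alkyne, C3 triple-bonded to C7, with a hydrogen on C7. The right-hand side is one molecule each time: a five-membered ring running C5, N9, O4, C7, C3 and back to C5, with no formal charges left on N9 or O4. Two bonds form, the same two in both reactions: C5-C3 and O4-C7. No bond between labelled atoms is gone outright. The triple bonds C5-N9 and C3-C7 are both ring bonds on the right, each drawn double when the ring is written with alternating bonds. The one change between members is the group on C3. In the cyclopropyl member it is a three-membered carbon ring, joined to C3 through one of its ring carbons; in the bromo member it is a bromine atom, joined directly to C3. On the left the group stands on an alkyne carbon next to C7; on the right it stands on a ring carbon bonded to C5 and C7. On both sides that is directly on an atom whose bonds change.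

Reaction energies are ranked with their signs, the more negative being the lower, and not ranked at 1.0 kcal/mol or less apart; what is compared throughout is the electronic reaction energy in the gas phase; right-hand side less left-hand side, taken between the separate, relaxed molecules of the two sides: that is either member's reaction energy; at neither level is a structure relaxed again: reactants and products stand as optimised at B3LYP-D3(BJ)/def2-SVP.

The reaction energies at M06-2X/def2-TZVP are -77.6 kcal/mol (the cyclopropyl member) and -81.0 kcal/mol (the bromo member); the two differ by 3.4 kcal/mol, with the bromo member the lower.

The cyclopropyl member's reaction energy at ωB97M-V/def2-TZVP amounts to -82.6 kcal/mol, the bromo member's to -86.3 kcal/mol; the bromo member's reaction energy is the lower of the two, by 3.7 kcal/mol.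

On paper, the bromo member's reaction forwards and the cyclopropyl member's backwards add up to an exchange, whose energy is the bromo member's reaction energy less the cyclopropyl member's.

The cyclopropyl member's reaction energy shifts by -5.0 kcal/mol between M06-2X/def2-TZVP and ωB97M-V/def2-TZVP; the bromo member's shifts by -5.3 kcal/mol; that takes the difference from -3.4 kcal/mol to -3.7 kcal/mol: a change of 0.3 kcal/mol.

From 82 reactions of this class 101 pairs were formed and counted: a reaction energy shifts by 4.8 kcal/mol in the median, a difference by 0.3 kcal/mol (sizes only); eight in ten differences change by 0.8 kcal/mol at most; ranking is possible at M06-2X/def2-TZVP for 58 pairs: at ωB97M-V/def2-TZVP the ranking comes out the same in 51, opposite in none, too close to call in 7; that count includes this pair.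

On a further pair from this class, estimate the difference at ωB97M-V/def2-TZVP by the one at M06-2X/def2-TZVP; eight times out of ten the two lie within 0.8 kcal/mol; the ranking is kept in 51 of 58 ranked pairs; for a single reaction energy the median shift is 4.8 kcal/mol, two times the difference's 0.3 kcal/mol or more; the counts compare one setting with the other and give no verdict on either level.

The rule, applied to this pair, misses by 0.3 kcal/mol, within the 0.8 kcal/mol allowed; the ranking is the same both times: the bromo member lies lower at M06-2X/def2-TZVP and at ωB97M-V/def2-TZVP.

How often such an estimate holds was counted on some computed cases of the class; for further cases it may hold less often.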